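`CO[c:6]1c(=O)o[cH:4][cH:2][cH:9]1.C[C:5]#[CH:8]>>CO[C@@:6]12C(=O)O[C@@H:4]([CH:2]=[CH:9]1)[C:5](C)=[CH:8]2`

`CO[c:6]1c(=O)o[cH:4][cH:2][cH:9]1.FC(F)(F)[C:5]#[CH:8]>>CO[C@@:6]12C(=O)O[C@@H:4]([CH:2]=[CH:9]1)[C:5](C(F)(F)F)=[CH:8]2`

The two reactions drawn here belong to one class: read from left to right, each is a Diels-Alder reaction of a 2-pyrone with an alkyne.

The single change between the two structures is the group on C5 of the alkyne: a methyl group in the methyl member, a trifluoromethyl group in the trifluoromethyl member. The alkyne of the methyl member is propyne, that of the trifluoromethyl member trifluoropropyne; in each, C5 is the substituted end of the triple bond and C8 the end that bears hydrogen. The other molecule is the same in both reactions: a pyrone, a six-membered cyclic ester with a methoxy group on the ring. The methoxy group stands on C6, next to the carbonyl carbon. C4 is the ring carbon bonded to the ring oxygen, and C9 and C2 lie between C6 and C4. In both members two bonds form, C6-C8 and C4-C5, and no bond breaks as drawn. C9-C2 rises to a double bond, while C6-C9 and C2-C4 drop to single bonds. C8-C5, a triple bond in the alkyne, stands as a double bond in the product. The varied group sits directly on a reacting atom: C5 gains the new bond to C4. Each product is a bicyclic lactone with C6 and C4 as bridgeheads, joined by three bridges: the intact ester linkage, the alkene of C9 and C2, and the alkene of C8 and C5, whose C5 carries the methyl or trifluoromethyl group.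

Either member's barrier starts from the separated molecules; both media are asked on one set of geometries, optimised in the gas phase; every barrier below is an electronic energy at B3LYP-D3(BJ)/def2-SVP; at 1.0 kcal/mol or less a gap counts as too close to call. The methyl member's barrier stands at 19.2 kcal/mol and the trifluoromethyl member's at 12.5 kcal/mol in the gas phase; the gap is 6.7 kcal/mol, and the lower barrier is the trifluoromethyl member's. The barriers in a conductor-like polarizable continuum model of toluene are 21.1 kcal/mol for the methyl member and 14.3 kcal/mol for the trifluoromethyl member; the trifluoromethyl member's is the lower by 6.8 kcal/mol. The change from the gas phase to the conductor-like model of toluene moves the methyl member's barrier by +1.9 kcal/mol and the trifluoromethyl member's by +1.8 kcal/mol: the gap (the trifluoromethyl member's barrier less the methyl member's) goes from -6.7 kcal/mol to -6.8 kcal/mol and so moves by 0.1 kcal/mol. Across 533 counted pairs of 315 reactions in this class, 0.7 kcal/mol is the median size of a barrier's move and 0.2 kcal/mol that of a gap's; eight of ten gaps move by 0.5 kcal/mol or less; counted over the 344 pairs whose gap is called in the gas phase: the same order in the conductor-like model of toluene in 320, the other order in none, too close to call in 24; the count holds this pair too. Where a further pair of the class comes in, take the gap in the gas phase as the estimate of the gap in the conductor-like model of toluene, usually to within 0.5 kcal/mol; a barrier by itself moves by 0.7 kcal/mol in the median, at least twice as far as a gap (0.2 kcal/mol); these numbers are on the change of medium alone, not on how true the continuum model is. This pair's gap moves by 0.1 kcal/mol, within the 0.5 kcal/mol that eight of ten keep; the order of the two holds, with the trifluoromethyl member the lower in the gas phase as in the conductor-like model of toluene.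

How often such an estimate holds was counted on some computed cases of the class; for further cases it may hold less often.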